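What does the four-membered ring of `C[C:5]1(C)[C:9](=O)[NH:3][C:6]1=O` split into, which bonds change on the way, and what barrier belongs to that step in two kinds of calculation? C5 carries two methyl groups and is bonded to two carbonyl carbons, C6 and C9, and each of these carbonyl carbons is also bonded to N3, which carries one hydrogen. The reaction as drawn is `C[C:5]1(C)[C:9](=O)[NH:3][C:6]1=O>>C[C:5](C)=[C:9]=O.O=[C:6]=[NH:3]`. Its class: steps of two public data sets, computed anew, in which bonds between the same elements form, break and change their order in the same pattern.

The reactant is a cyclic imide: N3 stands between the two carbonyl groups, and the ring runs C5, C9, N3, C6 and back to C5, four atoms. C5 has no hydrogen; its four neighbours are the two methyl carbons, C6 and C9. C6 and C9 each bear a carbonyl oxygen, and these two oxygens lie outside the ring. One molecule gives two in this step. Two ring bonds break, C5-C6 and N3-C9, and these two bonds share no atom. The two ring bonds that remain link the same atoms as drawn: C5-C9 rises to a double bond, and N3-C6 rises to a double bond. At the saddle point the reacting atoms C5, C6, C9 and N3 form a ring of four atoms. The new molecules are the ketene `C[C:5](C)=[C:9]=O`, in which C9 bears two double bonds, to C5 and to its oxygen, and C5 keeps its two methyl groups, and isocyanic acid `O=[C:6]=[NH:3]`, in which C6 bears two double bonds, to N3 and to its oxygen, and N3 keeps its hydrogen.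

Gas phase, electronic energies, barriers from the minimum at the reactant end of the path; the geometries come from B3LYP-D3(BJ)/def2-SVP. This step's barrier is 51.1 kcal/mol at B3LYP/def2-SVP and 50.5 kcal/mol at B3LYP-D3(BJ)/def2-SVP: it moves by -0.6 kcal/mol. That move has a median of -0.5 kcal/mol in its class (85 steps computed alike) and runs from -0.8 kcal/mol to +0.1 kcal/mol in eight of ten: this step lies inside that span. The class's median move, -0.5 kcal/mol, is small: what counts on a next step of this class computed alike is the allowance: the barrier at B3LYP/def2-SVP with the median added came within 0.6 kcal/mol of the barrier at B3LYP-D3(BJ)/def2-SVP in eight of ten or more of these steps. This step's own sum, 50.6 kcal/mol, misses its barrier at B3LYP-D3(BJ)/def2-SVP by 0.1 kcal/mol: within the allowance; taken as it is, the barrier at B3LYP/def2-SVP misses that at B3LYP-D3(BJ)/def2-SVP by 0.6 kcal/mol; this step is itself among the 85 steps counted.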